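Student: How does this open chain turn into a ring, and which bonds take part?

Tutor: Let us start with the drawing, atom by atom: `CC(=O)OC[C:9]#[N+:1][N-:6]/[C:3](C)=[N:4]/c1ccccc1>>CC(=O)OC[c:9]1[n:1][n:6][c:3](C)[n:4]1-c1ccccc1`. At one end of the reacting chain stands C9, and C9 carries a methylene group, which in turn bears the ester group through its oxygen. C9 is triply bonded to N1, and N1 has a formal positive charge. Next comes N6 with a formal negative charge, then C3 with its methyl group. C3 is doubly bonded to N4, the other end of the chain, and N4 carries the phenyl ring. As drawn, from left to right, this step is a ring closure of an N-imidoyl nitrile imine to a 4H-1,2,4-triazole.

Now compare the two sides. One bond forms, C9-N4, and it joins the two ends of the chain. The drawing shows no bond that breaks. The structure on the right has a five-membered ring with three nitrogens and two carbons. If that ring is written with alternating bonds, C9-N1 drops from a triple to a double bond, N6-C3 rises to a double bond and C3-N4 drops to a single bond.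

That leaves several questions open. How long is the new bond at the transition state? What has happened by then to the bonds of the chain? Has charge moved between the two ends? How high is the barrier, and where does the step end?

For the bonds and atoms, the charges are IAO charges and the bond orders are of Wiberg's kind, in the IAO basis, at B3LYP-D3(BJ)/def2-SVP. Take the new bond to begin with. The optimised transition state has C9-N4 at 2.50 Å at the transition state, and the finished ring has C9-N4 at 1.38 Å at the product end of the path. C9-N4 has made 10% of its change in bond order at the transition state: the calculation finds C9-N4 with a bond order of 0.17. For the bonds of the chain itself, the saddle point has C9-N1 with a bond order of 2.16, N6-C3 with a bond order of 1.12 and C3-N4 with a bond order of 1.70.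

Now the two atoms that meet. The reactant has C9 with a charge of 0.00 e at the reactant end of the path and N4 with a charge of -0.32 e. The saddle point has C9 with a charge of 0.06 e at the transition state and N4 with a charge of -0.31 e. The saddle point is early, and along the path the bonds change in one stage.

What remains is the height of the climb. For the energies, unless something else is named, an energy here is a free energy (harmonic, 1 atm) at ωB97M-V/def2-TZVP on geometries from B3LYP-D3(BJ)/def2-SVP in the gas phase and a barrier is counted from the minimum at the reactant end of the path. How high is the barrier? One set of structures, the saddle point and the minima on both sides as optimised at B3LYP-D3(BJ)/def2-SVP, gives a barrier in free energy (harmonic, 1 atm) above the minimum at the reactant end of the path in the gas phase of 3.8 kcal/mol at B3LYP-D3(BJ)/def2-SVP, 3.9 kcal/mol at B3LYP/6-31G(d), 3.8 kcal/mol at PBE0-D3(BJ)/def2-SVP, 3.6 kcal/mol at ωB97X-D/def2-TZVP and 2.7 kcal/mol at ωB97M-V/def2-TZVP. Does surrounding the molecule with a continuum change that barrier? At B3LYP-D3(BJ)/def2-SVP, in electronic energy, the SMD (solvation model based on density) continuum model of acetonitrile in place of the gas phase moves the barrier, counted from the reactant at its lowest located minimum, by 0.7 kcal/mol: the two values count as about the same. And where does the step end? The path closes at the ring with a reaction energy of -60.5 kcal/mol in free energy (harmonic, 1 atm) between the minima at the two ends of the path at ωB97M-V/def2-TZVP//B3LYP-D3(BJ)/def2-SVP in the gas phase.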